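What the forecaster had: the structures, the bonds that change, the level, the medium and the question. What it lacked: every number of the calculation. The step as drawn is `N1[C@@H](C[N:5](CCCCN)Cc2c(F)cccn2)Cc2c(C1)cccc2.[CH2:7]([Br:1])C=C>>C=C[CH2:7][N@+:5](CCCCN)(Cc1ncccc1F)C[C@H]1Cc2ccccc2CN1.[Br-:1]`. The drawing shows a substitution of halide by a tertiary amine.

Reading the drawing: N5 in the substrate is a tertiary nitrogen with three carbon arms, namely an aminobutyl chain, a fluoropyridylmethyl group and a tetrahydroisoquinolinylmethyl group. The same molecule has a primary amine at the end of the chain and a secondary amine in the ring. The allyl bromide carries Br1 on C7, next to the vinyl group. N5-C7 forms and C7-Br1 breaks. In the product N5 is a cation with four carbon arms, and bromide is a separate anion.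

The forecaster reasoned that making an ammonium cation and a bromide anion from neutral partners would be costly, even with a good leaving group. The vinyl group next to C7 should ease the barrier through overlap with the partial bonds at that carbon. The three arms on N5 should push the other way and keep the nitrogen further from C7. The forecaster judged that the primary amine and the ring amine could reach the departing bromide and give the main help. Part of that help was expected in the reactants too. The forecaster concluded that the barrier would sit under that of a small bare amine with an alkyl bromide. For the geometry, the forecaster pictured C7-Br1 stretched beyond its normal length, given the need to separate charge. N5-C7 should stay clearly longer than a finished ammonium bond, owing to the arms on N5 and the help of the vinyl group.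

Now the calculation. The origin of both geometries and energies is the neural network potential OrbMol v2. Barriers count from the complex of the two partners, in gas-phase electronic energy, if nothing else is said.

For this step the computation shows a barrier that comes to 26.2 kcal/mol. The blind forecast of 18.0 kcal/mol for the barrier ended up 8.2 kcal/mol too low. The path began from a single initial conformer.

Next, the two changing bonds at the saddle point. The charges and the Wiberg bond orders are those of GFN2-xTB. The optimised structure shows N5-C7 with a bond order of 0.36 in the transition structure and C7-Br1 with a bond order of 0.43.

Now the distances, one bond at a time. The product has N5-C7 at 1.52 Å at the path's product end, and the saddle point region gives an N5-C7 distance of 2.00 Å at the saddle point. The forecast of 2.10 Å for N5-C7 turned out 0.10 Å too long.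

The other bond: the reactant has C7-Br1 measuring 1.97 Å in the path's first minimum, and the computed saddle point has C7-Br1 measuring 2.59 Å in the transition state. The forecast of 2.50 Å for C7-Br1 proved 0.09 Å too short. The potential stands in for ωB97M-V/def2-TZVPD.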